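Bonds to make, from the diene `F/[CH:7]=[CH:5]/[CH:4]=[CH2:3]` and the dienophile `CO/[CH:8]=[CH:6]/C=O`: either C3-C6 and C7-C8, or C3-C8 and C7-C6. As drawn, no bond breaks outright. Whichever pair forms, C3-C4 and C5-C7 each drop to a single bond, C6-C8 drops to a single bond, and C4-C5 rises to a double bond. The new ring has six atoms.

Written out, the first pairing is `F/[CH:7]=[CH:5]/[CH:4]=[CH2:3].CO/[CH:8]=[CH:6]/C=O>>CO[C@H:8]1[C@H:7](F)[CH:5]=[CH:4][CH2:3][C@@H:6]1C=O`, and the second is `F/[CH:7]=[CH:5]/[CH:4]=[CH2:3].CO/[CH:8]=[CH:6]/C=O>>CO[C@H:8]1[CH2:3][CH:4]=[CH:5][C@H:7](F)[C@@H:6]1C=O`.

Who carries what: C7 has the fluorine, C8 the methoxy group, C6 the formyl group. The C3-C6 pairing joins C7 to C8, putting fluorine and methoxy on neighbouring ring carbons; those are the meta paths. The C3-C8 pairing joins C7 to C6, putting fluorine and formyl on neighbouring ring carbons; those are the ortho paths.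

Each pairing also comes in two shapes. Endo means the formyl group points towards the diene's two inner carbons, exo means away from them. That makes four paths, named here by product: endo meta `CO[C@H:8]1[C@H:7](F)[CH:5]=[CH:4][CH2:3][C@@H:6]1C=O`, endo ortho `CO[C@H:8]1[CH2:3][CH:4]=[CH:5][C@H:7](F)[C@@H:6]1C=O`, exo ortho `CO[C@H:8]1[CH2:3][CH:4]=[CH:5][C@@H:7](F)[C@@H:6]1C=O`, exo meta `CO[C@H:8]1[C@@H:7](F)[CH:5]=[CH:4][CH2:3][C@@H:6]1C=O`. Within a pairing, the two products differ in the configuration at C7.

Open questions. How high is each barrier? Does the choice of pairing matter, and does endo against exo matter within a pairing? How far have the new bonds come at each transition state, and are the two bonds of a path equally far along?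

For everything below, the bond orders are of Wiberg's kind, in the IAO basis and the charges are IAO charges, at B3LYP-D3(BJ)/def2-SVP. Also, unless something else is named, barriers are counted from the separated molecules and given in electronic energy, in the gas phase, at ωB97M-V/def2-TZVP//B3LYP-D3(BJ)/def2-SVP.

Endo meta, with C3-C6 and C7-C8 forming: on average the two forming bonds stand at 38% of their change in bond order at the transition state of the endo meta path. This path has a 23.1 kcal/mol barrier in electronic energy above the separated molecules at ωB97M-V/def2-TZVP//B3LYP-D3(BJ)/def2-SVP in the gas phase on the endo meta path.

Next endo ortho, where C3-C8 and C7-C6 close the ring: on average the two forming bonds stand at 39% of their change in bond order at the transition state of the endo ortho path. The path comes to a 23.9 kcal/mol barrier in electronic energy above the separated molecules at ωB97M-V/def2-TZVP//B3LYP-D3(BJ)/def2-SVP in the gas phase on the endo ortho path.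

Exo ortho makes the same two bonds: on average the two forming bonds stand at 39% of their change in bond order at the transition state of the exo ortho path. Here the calculation has a 24.1 kcal/mol barrier in electronic energy above the separated molecules at ωB97M-V/def2-TZVP//B3LYP-D3(BJ)/def2-SVP in the gas phase on the exo ortho path.

Exo meta goes back to C3-C6 and C7-C8: on average the two forming bonds stand at 38% of their change in bond order at the transition state of the exo meta path. This one shows a 22.4 kcal/mol barrier in electronic energy above the separated molecules at ωB97M-V/def2-TZVP//B3LYP-D3(BJ)/def2-SVP in the gas phase on the exo meta path.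

Now side by side, shape by shape. For the two meta paths, the barrier in electronic energy above the separated molecules at ωB97M-V/def2-TZVP//B3LYP-D3(BJ)/def2-SVP in the gas phase of the endo meta path and that of the exo meta path lie 0.7 kcal/mol apart, which counts as about the same. On that pair, the exo meta path and the endo meta path lie too close to name a winner.

For the two ortho paths, the barrier in electronic energy above the separated molecules at ωB97M-V/def2-TZVP//B3LYP-D3(BJ)/def2-SVP in the gas phase on the endo ortho path, 23.9 kcal/mol, and that on the exo ortho path, 24.1 kcal/mol, are about the same.

Across the pairings, from the exo ortho path to the exo meta path the barrier in electronic energy above the separated molecules at ωB97M-V/def2-TZVP//B3LYP-D3(BJ)/def2-SVP in the gas phase goes down by 1.7 kcal/mol, from 24.1 kcal/mol to 22.4 kcal/mol. Likewise, from the endo ortho path to the exo meta path the barrier in electronic energy above the separated molecules at ωB97M-V/def2-TZVP//B3LYP-D3(BJ)/def2-SVP in the gas phase goes down by 1.5 kcal/mol, from 23.9 kcal/mol to 22.4 kcal/mol. Over the whole set there is a range of 1.7 kcal/mol between the lowest and the highest value of the barrier in electronic energy above the separated molecules at ωB97M-V/def2-TZVP//B3LYP-D3(BJ)/def2-SVP in the gas phase in the series.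

What sets the transition states apart? On position along the path, the transition state is early in all four paths.

How evenly do the two new bonds of a path come along? Here, in rising order of the synchronicity at the transition state: the endo ortho path, 0.66, and the exo ortho path, 0.66, about the same; the endo meta path, 0.87, and the exo meta path, 0.90, about the same.

In the ortho paths, which of C3-C8 and C7-C6 has come further? For the endo shape, at the transition state of the endo ortho path, C3-C8 is further along than C7-C6. For the exo shape, at the transition state of the exo ortho path, C7-C6 is less advanced than C3-C8.

Now the carbon that bears the fluorine: in rising order of the charge on C7 at the transition state: the endo meta path, 0.14 e, and the exo meta path, 0.14 e, about the same; the endo ortho path, 0.18 e, and the exo ortho path, 0.19 e, about the same.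

Finally the products, with in rising order of the reaction energy in electronic energy between the separate, relaxed molecules of the two sides at ωB97M-V/def2-TZVP//B3LYP-D3(BJ)/def2-SVP in the gas phase: the endo meta path, -38.7 kcal/mol, and the exo ortho path, -38.5 kcal/mol, and the endo ortho path, -38.3 kcal/mol, about the same; the exo meta path, -37.1 kcal/mol.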